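`[Ru:4]<-1(<-[CH:3](=[CH2:5]1)[C@H]1CC(=O)c2ccccc2S1)([Cl:1])(=[CH:2]c1ccc(F)cc1)(<-[P:7](C1CCCCC1)(C1CCCCC1)C1CCCCC1)[Cl:6]`

The organic partner is the alkene C3-C5, held side-on by Ru4, with a thiochromanone group on C3 and a terminal methylene carbon at C5. Here is the step: `[Ru:4]<-1(<-[CH:3](=[CH2:5]1)[C@H]1CC(=O)c2ccccc2S1)([Cl:1])(=[CH:2]c1ccc(F)cc1)(<-[P:7](C1CCCCC1)(C1CCCCC1)C1CCCCC1)[Cl:6]>>[Ru:4]1([C@H:3]([C@H]2CC(c3ccccc3S2)=O)[CH2:5][C@H:2]1c1ccc(F)cc1)(<-[P:7](C1CCCCC1)(C1CCCCC1)C1CCCCC1)([Cl:6])[Cl:1]`. What else sits on the metal? The ligands of Ru4 at the start include tricyclohexylphosphine and two chloride ligands. The carbene carbon C2 carries a para-fluorophenyl group. What does the step do? What happens here is the closure of a four-membered ring from a ruthenium carbene and a bound alkene. In the drawing C2-C5 forms; the side-on hold of the alkene gives way to a bond from C3 to Ru4. The new ring holds Ru4, C3, C5 and C2. The other steps of the cycle were not computed. The complex was treated as a singlet at all three points. The source of the coordinates and energies is a neural network potential named OrbMol v2; OrbMol v2 imitates ωB97M-V/def2-TZVPD, and a small network taught at this level on like steps corrected both geometries and energies. Zero-point energy is left out of the electronic energies.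

The forecaster was given the structures, the type of step, the method and a remark on the start, and no number. The forecaster reasoned that a metal-carbon double bond and an alkene pi bond were traded for sigma bonds, and it judged that the gain in bonding was offset by the strain of the new ring, leaving the energy change close to balanced. It expected the bulk of the phosphine to penalise the closed form, with the fluorophenyl group on C2 and the sulfur-containing ring on C3 placing substituents on both carbons attached to the metal. It also judged that closure cost the benzylidene its conjugation with the metal-carbon bond, while the para fluorine and the distant ketone counted for little. It reasoned that the unsubstituted C5 kept the carbon-carbon approach fairly unhindered, which pointed to a modest barrier. It expected the substituents and the loss of any stabilising contacts in the starting minimum to lift that barrier above the simplest alkene case. It placed the end slightly above the start, with steric strain largely offset by the bonding gain, and it reasoned that such a step had a saddle neither very early nor very late.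

What did the calculation find? Energies are gas-phase electronic energy, measured from the starting minimum. It gives a saddle point 3.4 kcal/mol above the start. One initial conformer lies behind the barrier. The guess of 9.0 kcal/mol for the barrier ended up 5.6 kcal/mol too high. The step ends 4.0 kcal/mol below its start. On end minus start the forecaster offered 2.0 kcal/mol, which is 6.0 kcal/mol too high.

Now you can follow the atoms. What happens to the old carbene and the old alkene? Ru4-C2 comes to 1.87 Å at the transition state, against 1.84 Å before the step and 1.99 Å after the step. At the saddle point C3-C5 is 1.43 Å; it is 1.36 Å before the step and 1.60 Å after the step. And the carbons on the metal? At the transition state Ru4-C3 is 2.12 Å, after the step 1.94 Å. At the transition state Ru4-C5 is 2.24 Å, after the step 2.22 Å. At the end C5 touches Ru4, though the drawing shows no bond. What do the phosphine and the chlorides do? Ru4-P7 goes from 2.35 Å through 2.41 Å at the transition state to 2.42 Å. At the saddle point the angle Cl6-Ru4-Cl1 comes to 169°; it is 166° before the step and 177° after the step. And the new carbon-carbon link? C2-C5 moves from 2.00 Å in the transition state to 1.56 Å after the step. The guess for C2-C5 in the transition structure, 2.10 Å, proved 0.10 Å too long.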